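A sceptic starts with what is drawn and asks for proof of the rest: `C[C:3](C)=[N+:6]=[N-:5].C[C:8](C1OCCO1)=[CH2:2]>>C[C:3]1(C)[N:6]=[N:5][C@:8](C)(C2OCCO2)[CH2:2]1`. Read the left side atom by atom. In `C[C:3](C)=[N+:6]=[N-:5]`, C3 carries two methyl groups and is double-bonded to N6, which bears the positive formal charge; N6 is double-bonded in turn to N5, which bears the negative one. In `C[C:8](C1OCCO1)=[CH2:2]`, the double bond joins C2, a methylene end, to C8. C8 carries a methyl group and a five-membered ring that holds two oxygen atoms, attached through the ring carbon between those oxygens. Count the substituents on the reacting carbons: C3 has two methyl groups, C8 has one methyl group and the ring, and C2 has only hydrogens. The ring with the two oxygens passes into the product as drawn.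

The step drawn here, read from left to right, is a 1,3-dipolar cycloaddition of a diazo compound to an alkene.

The drawing pairs the ends of the two molecules. Two bonds form: C3-C2 closes one side of the new ring, and N5-C8 closes the other. C3-N6 drops to a single bond. C2-C8 drops to a single bond. The new ring holds C3, N6, N5, C8 and C2.

That much the drawing gives; the rest needs numbers, and numbers need terms. What follows is electronic energy at B3LYP-D3(BJ)/def2-SVP in the gas phase, with each barrier counted from the complex of the two partners, wherever nothing else is named. The bond orders are of Wiberg's kind, in the IAO basis.

Take C3-C2 and N5-C8 on the climb: how far apart are those atoms, and at what cost? Once 25% of the stretch of the path in which the bonds change lies behind, the electronic energy at B3LYP-D3(BJ)/def2-SVP in the gas phase has come to 12.0 kcal/mol above the complex of the two partners; C3-C2 measures 2.37 Å (bond order 0.20), N5-C8 measures 2.43 Å (0.16).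

Where, then, does the transition state lie? The transition state is reached at 35% of the stretch of the path in which the bonds change.

How high is it? In the calculation the step carries a 13.1 kcal/mol barrier in electronic energy above the complex of the two partners at B3LYP-D3(BJ)/def2-SVP in the gas phase. Beside it stands a 14.4 kcal/mol barrier in electronic energy above the complex of the two partners at ωB97M-V/def2-TZVP//B3LYP-D3(BJ)/def2-SVP in the gas phase.

How far have the two forming bonds come at that point? At the transition state the two forming bonds stand, on average, at 29% of their change in bond order; under 40% counts as early and over 60% as late, so it is early; the per cent of the stretch measures something else, the place on the way. The path has a single stage.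

And further on the path, what do C3-C2 and N5-C8 measure? Once 97% of the stretch of the path in which the bonds change lies behind, the electronic energy at B3LYP-D3(BJ)/def2-SVP in the gas phase has come to 25.0 kcal/mol below the complex of the two partners; C3-C2 measures 1.59 Å (bond order 0.95), N5-C8 measures 1.67 Å (0.85). At 97% of that stretch the path is not yet at its end: the energy there lies 8.3 kcal/mol above the minimum at the product end of the path. The calculation gives a reaction energy that comes to -33.3 kcal/mol in electronic energy between the minima at the two ends of the path at B3LYP-D3(BJ)/def2-SVP in the gas phase. B3LYP-D3(BJ)/def2-SVP puts this step's reaction energy too high: on the same geometries ωB97M-V/def2-TZVP gives -42.1 kcal/mol.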